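Bonds to account for in `C[Si](C)(C)C[C:1]1=[C:3](C#N)[C@@H:6]2O[C@H:2]1[CH:5]=[CH:7]2>>C[Si](C)(C)C[C:1]#[C:3]C#N.o1[cH:6][cH:7][cH:5][cH:2]1`: C6-C3 and C2-C1 have to break, and no new bond forms between atoms that were unbonded.

Reading the left side: a six-membered carbon ring runs C1, C3, C6, C7, C5, C2, and an oxygen bridges C6 and C2. C1 carries the trimethylsilylmethyl group and C3 the cyano group. With the bridge included, the five-membered ring of oxygen, C6, C7, C5 and C2 is already there, and it is the ring that leaves as furan. As drawn, C1-C3 rises to a triple bond. C6-C7 and C5-C2 gain double-bond character, and C7-C5 drops to a single bond.

The step drawn here, read from left to right, is a retro-Diels-Alder loss of an alkyne from a 7-oxanorbornadiene to a furan.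

Open points for these notes: how high is the saddle point between the two ends, and counted from where? What do other levels give on the same geometries? Does a continuum medium move the figure?

Convention: what follows is electronic energy at ωB97M-V/def2-TZVP on geometries from B3LYP-D3(BJ)/def2-SVP in the gas phase wherever nothing else is named, with each barrier counted from the reactant at its lowest located minimum.

For the climb, the calculation has a barrier of 40.2 kcal/mol in electronic energy above the reactant at its lowest located minimum at ωB97M-V/def2-TZVP//B3LYP-D3(BJ)/def2-SVP in the gas phase.

Now the starting point. One molecule goes in, so no complex of two partners enters the count. The minimum at the reactant end of the path is a starting point of its own, and from there the saddle point has a barrier of 40.2 kcal/mol in electronic energy above the minimum at the reactant end of the path at ωB97M-V/def2-TZVP//B3LYP-D3(BJ)/def2-SVP in the gas phase.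

Next, the levels, side by side: on the geometries optimised at B3LYP-D3(BJ)/def2-SVP, the saddle point's and those of the minima on both sides, the barrier in electronic energy above the reactant at its lowest located minimum in the gas phase comes to 33.0 kcal/mol at B3LYP-D3(BJ)/def2-SVP, 33.5 kcal/mol at B3LYP/6-31G(d), 36.3 kcal/mol at M06-2X/6-311+G(d,p), 40.3 kcal/mol at ωB97X-D/6-311+G(d,p) and 40.2 kcal/mol at ωB97M-V/def2-TZVP.

Going through that row entry by entry, set against B3LYP-D3(BJ)/def2-SVP, B3LYP/6-31G(d)//B3LYP-D3(BJ)/def2-SVP moves the barrier, counted from the reactant at its lowest located minimum, by 0.5 kcal/mol, which counts as about the same, both in electronic energy in the gas phase.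

At the next entry, set against B3LYP-D3(BJ)/def2-SVP, M06-2X/6-311+G(d,p)//B3LYP-D3(BJ)/def2-SVP raises the barrier, counted from the reactant at its lowest located minimum, by 3.3 kcal/mol, both in electronic energy in the gas phase.

And at the entry after that, set against B3LYP-D3(BJ)/def2-SVP, ωB97X-D/6-311+G(d,p)//B3LYP-D3(BJ)/def2-SVP raises the barrier, counted from the reactant at its lowest located minimum, by 7.3 kcal/mol, both in electronic energy in the gas phase.

Last come the continuum media, one at a time. Starting with the polarizable model, going from the gas phase to a conductor-like polarizable continuum model of acetonitrile at B3LYP-D3(BJ)/def2-SVP, in electronic energy, moves the barrier, counted from the reactant at its lowest located minimum, by 0.3 kcal/mol, which counts as about the same.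

For the density-based model, going from the gas phase to the SMD (solvation model based on density) continuum model of acetonitrile at B3LYP-D3(BJ)/def2-SVP, in electronic energy, moves the barrier, counted from the reactant at its lowest located minimum, by 0.1 kcal/mol, which counts as about the same.

Changing the solvent, going from the gas phase to a conductor-like polarizable continuum model of toluene at B3LYP-D3(BJ)/def2-SVP, in electronic energy, moves the barrier, counted from the reactant at its lowest located minimum, by 0.1 kcal/mol, which counts as about the same.

The remaining pairing gives this note: going from the gas phase to the SMD (solvation model based on density) continuum model of toluene at B3LYP-D3(BJ)/def2-SVP, in electronic energy, moves the barrier, counted from the reactant at its lowest located minimum, by 0.3 kcal/mol, which counts as about the same.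

That leaves where the step leads, to the furan and the alkyne.

The step has a 6.9 kcal/mol reaction energy in electronic energy between the minima at the two ends of the path at B3LYP-D3(BJ)/def2-SVP in the gas phase.

It also has a 12.4 kcal/mol reaction energy in electronic energy between the minima at the two ends of the path at ωB97M-V/def2-TZVP//B3LYP-D3(BJ)/def2-SVP in the gas phase.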